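Every bond, every ring and every group stays the same on both sides of this step, and start and end are drawn alike: `c1cc(-n2c[c:7]([CH:8]=O)[c:3](-[c:5]3[c:4]([OH:9])ccc[cH:6]3)[n:1]2)ccc1`. Turn your eye to the bond C3-C5, which joins the pyrazole ring to the phenol ring; a phenyl group sits on the other ring nitrogen, away from the moving part. The step is a biaryl-type turn through the plane. What flanks that bond? Around C3-C5, N1 is bare, C7 bears an acyl carbon, C6 bears a hydrogen and C4 bears a hydroxy group. And when the two rings share one plane, who faces whom? In the flat form C7 lines up with C6, and N1 with C4. Energies and structures stem from a neural network potential named OrbMol v2. Before you see any result, follow a forecast made from the drawing alone.

The forecaster looked at this drawing with no number in hand and began on the side of N1. The hydroxyl on C4 was taken to reach its hydrogen H9 towards the lone pair of N1, closing a hydrogen-bonded ring that, with conjugation between the rings, pulled the system strongly towards a flat form; this arrangement was chosen as the starting minimum over one with the hydroxyl turned towards the formyl oxygen. On the other edge, the forecaster saw H6 on C6 pressing against the formyl group on C7, a group that wanted to stay conjugated with its ring and would yield only a little. A gentle twist, it was reasoned, relieved that contact and cost the hydrogen bond almost nothing, as the hydroxyl hydrogen could follow the nitrogen lone pair, and this pointed to a shallow double well instead of a strictly flat minimum. The hump was then the price of passing through the flat form from one well to the other. Hydrogen bond and conjugation were at their best there and offset most of the crowding, while angle splaying and a little formyl tilting absorbed still more, and the forecaster settled on a very small barrier.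

Now you can set that reasoning beside the calculation. Where does the bond itself stand? C3-C5 keeps the value 1.47 Å from start to end, and the angle C3-C5-C4 is 121° at all three points. How far do the rings turn? The twist about C3-C5 reads 1° at the top, against about 30° at the outset and about 30° at the finish. The torsion C7-C3-C5-C4 measures -179° at the top. The guess of 22° for the twist at the start was about 8° too narrow. What happens on the two edges of the bond? At the top, where C7 meets C6, H8···H6 is down to 1.83 Å, and at the top, where N1 meets C4, N1···H9 is down to 1.74 Å.

Turn now to the energies. Gas-phase electronic energy is meant, measured from the first minimum. On that scale you climb to a saddle point 1.7 kcal/mol above the start. The path began from a single initial conformer. The guess for the barrier, 0.7 kcal/mol, came out 1.0 kcal/mol too low. The potential mimics ωB97M-V with def2-TZVPD. And how do the two ends compare? The end minus the start comes to 0.3 kcal/mol, and the two count as level. The passage with C7 facing C4 was not computed.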